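The step `COCC[N+:9]([B-:2](F)(F)[CH2:7][CH:1]=[CH2:5])=[CH2:6]>>COCC[N:9]([B:2](F)F)[CH2:6][CH2:5][CH:1]=[CH2:7]` has one bond to make, C5-C6, and one to break, C7-B2. On the left, B2 carries two fluorines and the allyl group through C7. It is also bonded to N9, which bears the methoxyethyl chain and stands double-bonded to C6. N9 has a formal positive charge and B2 a formal negative one. On the right both charges are gone, and B2 and N9 are still joined. In the drawing, C1-C7 rises to a double bond, C5-C1 drops to a single bond, and N9-C6 drops to a single bond. The step drawn here, read from left to right, is a transfer of the allyl group from boron to the imine carbon within the adduct of an allylborane with an imine, over a ring of six, giving an aminoborane. At the saddle point the reacting atoms form a ring of six atoms, in a boat shape.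

The saddle point and the minima on both sides were optimised at B3LYP-D3(BJ)/def2-SVP, and every other level in this account is a single point on those structures. How high is the barrier at the level of the geometry? What do the other levels give for this same saddle point? How far does each stand from the geometry's own level, and in which direction?

The setting, unless another is named: electronic energy, B3LYP-D3(BJ)/def2-SVP, the gas phase, with a barrier measured from the reactant at its lowest located minimum. Here the calculation gives a barrier of 11.4 kcal/mol above the reactant at its lowest located minimum, in electronic energy at B3LYP-D3(BJ)/def2-SVP in the gas phase. The single points open with a change of functional on the same basis set, which yields a barrier of 10.0 kcal/mol above the reactant at its lowest located minimum, in electronic energy at PBE0-D3(BJ)/def2-SVP//B3LYP-D3(BJ)/def2-SVP in the gas phase. A further functional on that basis set brings a barrier of 13.9 kcal/mol above the reactant at its lowest located minimum, in electronic energy at ωB97X-D/def2-SVP//B3LYP-D3(BJ)/def2-SVP in the gas phase. Keeping this functional and changing the basis set, the calculation arrives at a barrier of 15.3 kcal/mol above the reactant at its lowest located minimum, in electronic energy at ωB97X-D/def2-TZVP//B3LYP-D3(BJ)/def2-SVP in the gas phase. One more basis set completes the series, with a barrier of 15.7 kcal/mol above the reactant at its lowest located minimum, in electronic energy at ωB97X-D/6-311+G(d,p)//B3LYP-D3(BJ)/def2-SVP in the gas phase.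

Now the reaction energies, taken between the two minima of the drawn step. The level of the geometry returns a reaction energy of -24.8 kcal/mol between the reactant and the product, each at its lowest located minimum, in electronic energy at B3LYP-D3(BJ)/def2-SVP in the gas phase. The first single point returns a reaction energy of -26.3 kcal/mol between the reactant and the product, each at its lowest located minimum, in electronic energy at PBE0-D3(BJ)/def2-SVP//B3LYP-D3(BJ)/def2-SVP in the gas phase. The second returns a reaction energy of -27.1 kcal/mol between the reactant and the product, each at its lowest located minimum, in electronic energy at ωB97X-D/def2-SVP//B3LYP-D3(BJ)/def2-SVP in the gas phase. The third returns a reaction energy of -26.8 kcal/mol between the reactant and the product, each at its lowest located minimum, in electronic energy at ωB97X-D/def2-TZVP//B3LYP-D3(BJ)/def2-SVP in the gas phase. The fourth returns a reaction energy of -25.2 kcal/mol between the reactant and the product, each at its lowest located minimum, in electronic energy at ωB97X-D/6-311+G(d,p)//B3LYP-D3(BJ)/def2-SVP in the gas phase.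

What remains is the distance of each barrier from the geometry's own level, in the same sequence. For the first single point, set against B3LYP-D3(BJ)/def2-SVP, PBE0-D3(BJ)/def2-SVP//B3LYP-D3(BJ)/def2-SVP lowers the barrier, counted from the reactant at its lowest located minimum, by 1.4 kcal/mol; both barriers are in electronic energy in the gas phase. For the second, set against B3LYP-D3(BJ)/def2-SVP, ωB97X-D/def2-SVP//B3LYP-D3(BJ)/def2-SVP raises the barrier, counted from the reactant at its lowest located minimum, by 2.5 kcal/mol; both barriers are in electronic energy in the gas phase. For the third, set against B3LYP-D3(BJ)/def2-SVP, ωB97X-D/def2-TZVP//B3LYP-D3(BJ)/def2-SVP raises the barrier, counted from the reactant at its lowest located minimum, by 3.9 kcal/mol; both barriers are in electronic energy in the gas phase. And for the fourth, set against B3LYP-D3(BJ)/def2-SVP, ωB97X-D/6-311+G(d,p)//B3LYP-D3(BJ)/def2-SVP raises the barrier, counted from the reactant at its lowest located minimum, by 4.3 kcal/mol; both barriers are in electronic energy in the gas phase.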